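Notes to self on this one. Start at the reactant end, with every ring bond still in place, and write out the reaction as drawn: `COC(=O)[C:2]1=[C:1](Cl)[C:7](=O)[C:3](=[O:5])[O:6]1>>COC(=O)[C:2]([C:1](Cl)=[C:7]=O)=[O:6].[C-:3]#[O+:5]`. As drawn, from left to right, this step is a loss of carbon monoxide from a furan-2,3-dione to an alpha-oxoketene.

The reactant is a five-membered ring of four carbons and one oxygen. Going round it: O6 is bonded to C2 and to C3. C2 carries the ester group and is double-bonded to C1. C1 carries the chlorine and is joined to C7. C7 is a ketone carbon with its own oxygen and is joined to C3. C3 carries O5 as a carbonyl, which puts C3 between C7 and O6 with the ring closed.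

Two bonds break, O6-C3 and C3-C7, and both sit at C3. C3 leaves with O5 as carbon monoxide, the ring is gone, and what stays is an open chain. In that chain O6-C2 rises to a double bond, so C2 becomes a ketone carbon next to the ester group. C7-C1 also rises to a double bond, and C1-C2 drops to a single bond, while in the carbon monoxide C3-O5 rises to a triple bond. That much the drawing gives. The rest needs the calculation.

The bond orders are of Wiberg's kind, in the IAO basis. Energies are given in electronic energy at B3LYP-D3(BJ)/def2-SVP in the gas phase, unless something else is named, and a barrier is counted from the minimum at the reactant end of the path.

Look at C3 and its two ring bonds, O6-C3 and C3-C7: at 2% of the stretch of the path in which the bonds change the electronic energy at B3LYP-D3(BJ)/def2-SVP in the gas phase is 7.4 kcal/mol above the minimum at the reactant end of the path, with O6-C3 at 1.47 Å (bond order 0.88), C3-C7 at 1.61 Å (0.84).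

Do O6-C3 and C3-C7 break together, or one after the other? Along the path C3-C7 lags behind O6-C3. Taking each bond on its own, O6-C3 reaches half of its change at 23% of the stretch of the path in which the bonds change, and C3-C7 reaches half of its change at 45% of that stretch. Along the path the bonds change in one stage.

Where does the transition state lie? The transition state lies at 51% of the stretch of the path in which the bonds change. Judged by how far the bond changes have come, the transition state is late.

How high is that saddle point? The calculation finds a 30.2 kcal/mol barrier in electronic energy above the minimum at the reactant end of the path at B3LYP-D3(BJ)/def2-SVP in the gas phase. Beside it stands a 29.2 kcal/mol barrier in electronic energy above the minimum at the reactant end of the path at ωB97M-V/def2-TZVP//B3LYP-D3(BJ)/def2-SVP in the gas phase.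

Back to C3, with O6-C3 and C3-C7 as the bonds to read: at 75% of the stretch of the path in which the bonds change the electronic energy at B3LYP-D3(BJ)/def2-SVP in the gas phase is 28.5 kcal/mol above the minimum at the reactant end of the path, with O6-C3 at 2.36 Å (bond order 0.10), C3-C7 at 2.40 Å (0.14). The point at 75% of that stretch is not the path's end: its energy stands 6.2 kcal/mol above the minimum at the product end of the path. The step carries a reaction energy of 22.3 kcal/mol in electronic energy between the minima at the two ends of the path at B3LYP-D3(BJ)/def2-SVP in the gas phase.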